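`CC(C)(C)[N+:1](=[CH2:2])[O-:4].N#C/[CH:5]=[CH:8]/C#N`

When one group in this ring-forming addition is varied, which quantities change from member to member along with the barrier? The position that varies is the group on N1, and four groups are tried there: tert-butyl, ethyl, allyl and cyclopropyl. The partner that carries this group is `C=[N+]([O-])C(C)(C)C` in the tert-butyl member, `C=[N+]([O-])CC` in the ethyl member, `C=CC[N+](=C)[O-]` in the allyl member and `C=[N+]([O-])C1CC1` in the cyclopropyl member. The other partner is the same throughout: `N#C/C=C/C#N`, an alkene with a cyano group on each of its two carbons.

Written out for the tert-butyl member, the reaction is `CC(C)(C)[N+:1](=[CH2:2])[O-:4].N#C/[CH:5]=[CH:8]/C#N>>CC(C)(C)[N:1]1[CH2:2][C@@H:5](C#N)[C@H:8](C#N)[O:4]1`. Two bonds form, C2-C5 and O4-C8. C2 is the methylene end joined to N1, O4 is the oxygen on N1, and C5 and C8 are the two alkene carbons. C2-N1 drops to a single bond, and C5-C8 drops to a single bond. The formal charges on N1 and O4 are gone in the product, where N1, C2, C5, C8 and O4 stand in a ring of five atoms. At the transition state of every member, the reacting atoms likewise form a ring of five atoms.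

What differs sits directly on N1, an atom of that ring. In the ethyl and allyl members, N1 is bonded to a methylene carbon. That carbon carries a methyl group in the ethyl member and leads on to a carbon-carbon double bond in the allyl member. In the tert-butyl member, N1 is bonded to a carbon with three methyl groups and no hydrogen. In the cyclopropyl member, N1 is bonded to a carbon of a three-membered ring. The ethyl and tert-butyl groups thus form one pair, open chains of single bonds, and the allyl and cyclopropyl groups form another, each with a double bond or a ring of its own.

How high is the barrier in each pair? Unless something else is named, an energy here is an electronic energy at ωB97M-V/def2-TZVP on geometries from B3LYP-D3(BJ)/def2-SVP in the gas phase and a barrier is counted from the separated molecules. For the pair of open chains of single bonds, the barrier in electronic energy above the separated molecules at ωB97M-V/def2-TZVP//B3LYP-D3(BJ)/def2-SVP in the gas phase for the tert-butyl member, 5.5 kcal/mol, and that for the ethyl member, 6.1 kcal/mol, are about the same. For the other pair, the barrier in electronic energy above the separated molecules at ωB97M-V/def2-TZVP//B3LYP-D3(BJ)/def2-SVP in the gas phase for the cyclopropyl member, 7.4 kcal/mol, is higher than that for the allyl member, 4.6 kcal/mol. Across the four members, the calculation finds a range of 2.8 kcal/mol between the lowest and the highest value of the barrier in electronic energy above the separated molecules at ωB97M-V/def2-TZVP//B3LYP-D3(BJ)/def2-SVP in the gas phase in the series.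

Does the reaction energy change along with the barrier? In rising order of the reaction energy in electronic energy between the separate, relaxed molecules of the two sides at ωB97M-V/def2-TZVP//B3LYP-D3(BJ)/def2-SVP in the gas phase: the allyl member, -32.5 kcal/mol, and the cyclopropyl member, -32.2 kcal/mol, and the tert-butyl member, -32.0 kcal/mol, and the ethyl member, -31.6 kcal/mol, about the same.

Now the lengths of the two new bonds at the transition state. For C2-C5, in rising order of the length of C2-C5 at the transition state: the cyclopropyl member, 2.03 Å; the tert-butyl member, 2.08 Å; the allyl member, 2.13 Å, and the ethyl member, 2.14 Å, about the same. For O4-C8, in rising order of the length of O4-C8 at the transition state: the allyl member, 2.01 Å, and the ethyl member, 2.01 Å, and the tert-butyl member, 2.01 Å, about the same; the cyclopropyl member, 2.08 Å.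

How far have the two new bonds come in the allyl and cyclopropyl members, the pair compared above? Bond orders are Wiberg bond orders in the IAO basis, at B3LYP-D3(BJ)/def2-SVP. C2-C5 has covered 51% of the way to its product bond order at the transition state of the cyclopropyl member, and O4-C8 has covered 37% of the way to its product bond order. C2-C5 has covered 43% of the way to its product bond order at the transition state of the allyl member, and O4-C8 has covered 39% of the way to its product bond order. As for the place of the saddle point on the path, the transition state is central in all four members.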